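Start with what sits on the reacting atoms: in `C[c:2]1[n:5][n:10][cH:9][n:7][n:6]1`, a six-membered ring of two carbons and four nitrogens, C2 carries a methyl group and C9 carries a hydrogen, and in `Br[C:1]#[CH:8]` the ends of the triple bond carry bromine on C1 and hydrogen on C8. The step as drawn is `C[c:2]1[n:5][n:10][cH:9][n:7][n:6]1.Br[C:1]#[CH:8]>>C[C@:2]12[N:5]=[N:10][C@H:9]([N:7]=[N:6]1)[C:1](Br)=[CH:8]2`. The step drawn here, read from left to right, is a Diels-Alder reaction of an azine with an alkyne. C2 and C9 are opposite ring atoms, with N5 and N10 between them on one side and N6 and N7 on the other. Two bonds form, C2-C8 and C9-C1. The bromine-bearing C1 ends up on C9, the ring carbon with the hydrogen, and C8 with its hydrogen ends up on C2, the ring carbon with the methyl group. No pair of atoms bonded in the reactants comes apart in `C[C@:2]12[CH:8]=[C:1](Br)[C@H:9]([N:10]=[N:5]1)[N:7]=[N:6]2`. C2-N5, C2-N6, N7-C9 and N10-C9 each drops to a single bond. N5-N10 and N6-N7 each rises to a double bond. C8-C1, a triple bond in `[CH:8]#[C:1]Br`, stands as a double bond in the product. The product is bicyclic: C2 and C9 are the bridgeheads, linked by three bridges of two atoms each, N5 and N10, N6 and N7, C8 and C1. One set of geometries, optimised at B3LYP-D3(BJ)/def2-SVP, serves both levels; a reaction energy is the difference between the separate, relaxed molecules of the two sides; all energies are electronic energies in the gas phase. The reaction energy of this step is -44.8 kcal/mol at B3LYP-D3(BJ)/def2-SVP, -40.7 kcal/mol at B3LYP-D3(BJ)/def2-TZVP; the shift is +4.1 kcal/mol. For this class (182 counted steps), the median shift is +5.2 kcal/mol and eight of ten fall between +4.1 kcal/mol and +6.1 kcal/mol; among those counted, this step lies at the lower end of that span. For a further step in this class, add 5.2 kcal/mol to the value at B3LYP-D3(BJ)/def2-SVP, and the result estimates that step's reaction energy at B3LYP-D3(BJ)/def2-TZVP, usually to within 1.1 kcal/mol, as far as that span reaches from the median; that margin is on the change of level alone. This step by the rule: -44.8 kcal/mol plus 5.2 kcal/mol comes to -39.6 kcal/mol; at B3LYP-D3(BJ)/def2-TZVP the calculation gives -40.7 kcal/mol; the two values lie 1.1 kcal/mol apart, inside the margin; taken over unchanged, the value at B3LYP-D3(BJ)/def2-SVP would lie 4.1 kcal/mol from the one at B3LYP-D3(BJ)/def2-TZVP.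

How often such an estimate holds was counted on some computed cases of the class; for further cases it may hold less often.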